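`C[C:6]#[C:9]C.CC(C)(C)[S:4][OH:1]`

How high is the barrier for moving H1 from O1 over to C6 while S4 bonds to C9?

The step as drawn: `C[C:6]#[C:9]C.CC(C)(C)[S:4][OH:1]>>CC(C)(C)[S@:4](/[C:9](C)=[CH:6]/C)=[O:1]`. As drawn, from left to right, this step is a syn addition of a sulfenic acid to an alkyne over five centres, giving the vinyl sulfoxide. Partner A is `C[C:6]#[C:9]C`, which bears C6 and C9, and partner B is `CC(C)(C)[S:4][OH:1]`, which bears O1, S4 and H1.

Reading the structures first. C6 and C9 are the two carbons of the triple bond, and each carries a methyl group. S4 carries a tert-butyl group and is bonded to O1, which holds H1. Two bonds form, C6-H1 and C9-S4, and O1-H1 breaks. C6-C9 drops to a double bond, and O1-S4 rises to a double bond. H1 and S4 end up on neighbouring carbons.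

A note for later: bond orders are Wiberg bond orders in the IAO basis and charges are IAO charges.

Open points for myself: how long are these bonds at the saddle point, how far has each come, and does the hydrogen leave O1 in time with its arrival on C6?

Geometry, then. The optimised structure has C6-H1 at 1.42 Å and C9-S4 at 2.41 Å and O1-H1 at 1.18 Å at the transition state. For comparison, the ends of the path have an O1-H1 distance of 0.98 Å at the reactant end of the path, a C6-H1 distance of 1.10 Å at the product end of the path and a C9-S4 distance of 1.83 Å.

Now the bond orders. The bond order of C6-H1 at the transition state, 0.38, and that of C9-S4, 0.37, are about the same. The bond that breaks shows a bond order of 0.49 for O1-H1 at the transition state, and the link between the alkyne carbons shows a bond order of 2.28 for C6-C9.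

How far has the change gone overall? The three forming and breaking bonds have made 41% of their change in bond order on average, and the step has a synchronicity of 0.98 at the transition state.

What about the hydrogen in transit? O1-H1 and C6-H1 are about equally far along at the transition state, and along the path O1-H1 and C6-H1 change together.

Where does this point lie between the two ends? The saddle point is central, and the path has a single stage.

Energies next: unless the sentence names something else, read every energy as electronic energy at B3LYP-D3(BJ)/def2-SVP in the gas phase and every barrier as measured from the complex of the two partners.

Which pairing of frontier orbitals lies closer? The gap from the HOMO of partner B to the LUMO of partner A, 7.6 eV, is larger than the gap from the HOMO of partner A to the LUMO of partner B, 6.6 eV.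

What does it cost to bend each partner into shape? The electronic distortion energy of partner A at B3LYP-D3(BJ)/def2-SVP in the gas phase, 20.6 kcal/mol, is smaller than that of partner B, 22.2 kcal/mol. Set against that cost is an electronic interaction energy of -31.5 kcal/mol between the two distorted partners at the transition state at B3LYP-D3(BJ)/def2-SVP in the gas phase.

So, the opening question. The climb comes out as a 20.8 kcal/mol barrier above the complex of the two partners, in electronic energy at B3LYP-D3(BJ)/def2-SVP in the gas phase. The calculation also has an 11.3 kcal/mol barrier above the separated molecules, in electronic energy at B3LYP-D3(BJ)/def2-SVP in the gas phase. One caution: in a basis of this size each partner borrows the other's basis functions once the two are close, which lowers the complex and the transition state by a few kcal/mol against the separated molecules (basis-set superposition).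

And where does the step end? The path closes with a -13.5 kcal/mol reaction energy between the minima at the two ends of the path, in electronic energy at B3LYP-D3(BJ)/def2-SVP in the gas phase.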